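Let us begin with what the forecaster had on the desk, and with what it lacked. It had no number of the calculation. What it saw was the structures, the bonds that change, the level and the medium. Look at the reaction as it was drawn: `CN1[CH2:1][C:8](C2CCC2)=[C:9](C)[CH2:3]1>>Cn1[cH:1][c:8](C2CCC2)[c:9](C)[cH:3]1.[H][H]`.

As drawn, from left to right, this step is a loss of dihydrogen from a five-membered ring (a 1,4-elimination across the ring).

Read the drawing with me. The ring has five members: the nitrogen, C1, C8, C9 and C3. The nitrogen bears a methyl group, C8 bears the cyclobutyl group and C9 bears another methyl group. C8 and C9 share the double bond of the reactant, and C1 and C3 are the two methylene carbons on either side of the nitrogen. Which bonds change as drawn? H1-C1 breaks, C3-H3 breaks and H1-H3 forms, so two bonds break and one forms.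

Now put yourself in the forecaster's seat. What stands in the way of this step? The forecaster reasoned that the two hydrogens must approach each other closely across the ring. It thought that both carbon-hydrogen bonds would be stretched by then and that the new bond would still be unformed. From that arrangement the forecaster guessed a figure for the barrier.

What about the two breaking bonds? The forecaster argued that the groups on C8 and C9 sat on the carbons of the double bond and would disturb the two breaking bonds only slightly. It reasoned that neither bond should run ahead of the other. It expected both to reach the same stretched length at the transition state. And where would that put the transition state on the way from reactant to product? The forecaster concluded that it would be central.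

So much for the reasoning; let us turn to the calculation. The level is ωB97M-V/def2-TZVP//B3LYP-D3(BJ)/def2-SVP in the gas phase and the energies are given in electronic energy, unless something else is named; a barrier is counted from the reactant at its lowest located minimum.

How high is the climb, then? The calculation gives a barrier in electronic energy above the reactant at its lowest located minimum at ωB97M-V/def2-TZVP//B3LYP-D3(BJ)/def2-SVP in the gas phase that comes to 48.8 kcal/mol. The blind forecast of 43.0 kcal/mol for the barrier in electronic energy above the reactant at its lowest located minimum at ωB97M-V/def2-TZVP//B3LYP-D3(BJ)/def2-SVP in the gas phase lies 5.8 kcal/mol under the calculated value.

The step as a whole comes with a reaction energy of 8.6 kcal/mol in electronic energy between the separate, relaxed molecules of the two sides at ωB97M-V/def2-TZVP//B3LYP-D3(BJ)/def2-SVP in the gas phase.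

Next, the geometry of the saddle point. Take H1-C1, where the optimised structures have an H1-C1 distance of 1.12 Å at the reactant end of the path and an H1-C1 distance of 1.51 Å at the transition state. The forecast of 1.50 Å for H1-C1 is 0.01 Å shorter than the calculated value and counts as a hit.

Turn to C3-H3, and you find a C3-H3 distance of 1.12 Å at the reactant end of the path and a C3-H3 distance of 1.51 Å at the transition state. The forecast of 1.50 Å for C3-H3 is 0.01 Å shorter than the calculated value and counts as a hit.

And the bond that forms? The transition state has an H1-H3 distance of 1.11 Å, and the path ends with an H1-H3 distance of 0.76 Å at the product end of the path.

Lengths are one measure; what about the electrons? By bond order is meant the Wiberg bond order in the IAO basis, by charge the IAO charge, at B3LYP-D3(BJ)/def2-SVP. The two carbon-hydrogen bonds show a bond order of 0.47 for H1-C1 at the transition state and a bond order of 0.47 for C3-H3, and the bond between the hydrogens shows a bond order of 0.40 for H1-H3. Inside the ring you meet a bond order of 1.18 for C1-C8, a bond order of 1.19 for C9-C3 and a bond order of 1.59 for C8-C9.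

What do the two departing hydrogens carry? On H1 you read a charge of 0.09 e on H1 at the reactant end of the path and a charge of -0.03 e on H1 at the transition state. On H3 you read a charge of 0.09 e on H3 at the reactant end of the path and a charge of -0.03 e on H3 at the transition state.

How do the bond changes run along the path? The path runs in one stage, and along the path H1-C1 and C3-H3 change together. In the same way, along the path H1-C1 and H1-H3 change together, and along the path C3-H3 and H1-H3 change together.

How far has each bond come? H1-C1 has covered 49% of the way to its product bond order at the transition state, and C3-H3 has covered 49% of the way to its product bond order. Now the new bond: H1-H3 has covered 40% of the way to its product bond order. On average the three forming and breaking bonds stand at 46% of their change in bond order.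

Where does that leave the transition state on the path? The blind forecast that the transition state would be central holds: the transition state is central.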